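On seeing the two structures, the forecaster thought of a cycloaddition with no help from either side. The forecaster reasoned that the cyclopropyl group on the aldehyde would act as a weak donor, and that such a group would do nothing to make the carbonyl a good partner. The bromine on the four-carbon unit was expected to pull electrons inductively and to give back only weakly. The forecaster concluded that the electronic cost of the uncatalysed reaction should be considerable, and that bringing two molecules into one would add a further penalty in free energy. For the two new bonds, unequal lengths were expected. The forecaster judged the carbonyl carbon to be the electrophilic end, and it reasoned that the terminal carbon next to the bromine-bearing carbon would be the nucleophilic end. The bond between these two carbons should therefore be the more developed one. The forecaster argued that oxygen would be a poor partner for developing positive character, and it thought that the new bond to oxygen should still be long at the saddle point. With one bond developed and the other trailing, the forecaster expected a transition state midway between the two sides.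

The drawn structures fix what has to happen. Partner A is `[CH2:9]=[CH:2][C:8](=[CH2:7])Br`, which bears C2, C7, C8 and C9, and partner B is `[O:3]=[CH:1]C1CC1`, which bears C1 and O3. In the reaction `Br[C:8]([CH:2]=[CH2:9])=[CH2:7].C1CC1[CH:1]=[O:3]>>Br[C:8]1=[CH:2][CH2:9][O:3][C@@H:1](C2CC2)[CH2:7]1` the bond C7-C1 forms and the bond C9-O3 forms, so a ring closes. In the same step C7-C8 drops to a single bond, C2-C9 drops to a single bond, C1-O3 drops to a single bond, and C8-C2 rises to a double bond. The product `Br[C:8]1=[CH:2][CH2:9][O:3][C@@H:1](C2CC2)[CH2:7]1` is a six-membered ring with one oxygen in it; the bromine stays on C8 and the cyclopropyl group stays on C1. At the transition state the reacting atoms form a ring of six atoms, and the arrangement is exo.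

The geometry of the saddle point comes next, beginning with the carbon-carbon contact. The optimised structure has C7-C1 at 2.07 Å at the transition state. On this distance, the forecast of 2.05 Å for C7-C1 came out 0.02 Å too short, which counts as a hit. At the other end of the path the same bond is found as C7-C1 at 1.54 Å at the product end of the path. The second contact joins the free methylene end of partner A to the carbonyl oxygen of partner B. Here the calculation finds C9-O3 at 2.00 Å at the transition state. The forecast of 2.32 Å for C9-O3 came out 0.32 Å too long. In the finished ring this contact appears as C9-O3 at 1.41 Å at the product end of the path.

Lengths of unlike bonds are awkward to set side by side, and bond orders offer a common scale. Throughout, by bond order is meant the Wiberg bond order in the IAO basis, by charge the IAO charge, at B3LYP-D3(BJ)/def2-SVP. For the two new bonds, the bond order of C7-C1 at the transition state, 0.45, is larger than that of C9-O3, 0.37. The four bonds of the old pi systems can be read on the same scale: the saddle point shows a bond order of 1.42 for C7-C8 at the transition state, a bond order of 1.46 for C2-C9 and a bond order of 1.43 for C1-O3. The bond that becomes the ring's double bond carries a bond order of 1.39 for C8-C2. As for the course of the path, along the path the bonds change in one stage. Measured against the whole change, the two forming bonds have made 42% of their change in bond order on average at the transition state. Regarding the place of the saddle point between the two sides, the blind forecast that the transition state would be central holds: the saddle point is central.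

What remains is the height of the saddle point. For the energies, barriers are counted from the separated molecules; unless something else is named they are given in free energy (low modes after Grimme, 1 M), in the gas phase, at ωB97M-V/def2-TZVP//B3LYP-D3(BJ)/def2-SVP. The ring closure as a whole has a reaction energy in free energy (low modes after Grimme, 1 M) between the separate, relaxed molecules of the two sides at ωB97M-V/def2-TZVP//B3LYP-D3(BJ)/def2-SVP in the gas phase that comes to -8.5 kcal/mol. To reach the saddle point the two partners must pass a barrier of 41.9 kcal/mol in free energy (low modes after Grimme, 1 M) above the separated molecules at ωB97M-V/def2-TZVP//B3LYP-D3(BJ)/def2-SVP in the gas phase. Against that value, the blind forecast of 32.0 kcal/mol for the barrier in free energy (low modes after Grimme, 1 M) above the separated molecules at ωB97M-V/def2-TZVP//B3LYP-D3(BJ)/def2-SVP in the gas phase came out 9.9 kcal/mol too low.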